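Of the bonds to be made and broken in `C[C:5](=[CH2:7])[CH-:3][N+:6](c1cccc([N+](=O)[O-])c1)=[CH2:1]>>C[C:5]1=[CH:3][N:6](c2cccc([N+](=O)[O-])c2)[CH2:1][CH2:7]1`, C1-C7 is the one to be made, N6-C1 drops to a single bond, C5-C7 drops to a single bond, and C3-C5 rises to a double bond. The step drawn here, read from left to right, is a 1,5-electrocyclisation of a C-vinyl azomethine ylide.

The reactant is an open chain of five atoms, running C1, N6, C3, C5, C7, and that chain carries two formal charges: a plus on N6 and a minus on C3. Overall the molecule is neutral. C1 is a methylene end, joined to N6 by a double bond. N6 also holds C3 and an aryl ring, a benzene ring with a nitro group meta to N6. C3 bears one hydrogen and is joined to C5 by a single bond. C5 bears a methyl group and is joined by a double bond to C7, the other methylene end.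

The new bond joins those two methylene ends, and the product is a five-membered ring of N6, C1, C7, C5 and C3, with C1 and C7 as neighbouring methylene carbons. The drawing of the product carries no formal charge outside the nitro group: N6 is a neutral ring nitrogen with three carbon neighbours. C3 is the alkene carbon standing directly on N6, and its alkene partner C5 carries the methyl group.

Every structure stays as optimised in the gas phase; a solvent model changes the energy alone; a barrier is counted from the reactant at its lowest located minimum; the barriers told here are electronic energies, all at B3LYP-D3(BJ)/def2-SVP. This step's barrier is 7.7 kcal/mol in a conductor-like polarizable continuum model of acetonitrile and 7.2 kcal/mol in the SMD (solvation model based on density) continuum model of acetonitrile, and the shift is -0.5 kcal/mol. With 169 steps of this class counted, a median shift of -0.5 kcal/mol is found, and a span of -0.6 kcal/mol to -0.3 kcal/mol for eight of ten; this step belongs to those counted and lies within that span. If a further step of this class is in question, the class's rule gives that step's barrier in the SMD model of acetonitrile as the one in the conductor-like model of acetonitrile less 0.5 kcal/mol; the margin on that is 0.2 kcal/mol, the farthest that the span runs from its median; that margin is on the change of model alone. For the step at hand, 7.7 kcal/mol less 0.5 kcal/mol gives 7.2 kcal/mol, the very value computed in the SMD model of acetonitrile, to the tenth; the barrier in the conductor-like model of acetonitrile, left as it is, lies 0.5 kcal/mol from the value computed in the SMD model of acetonitrile.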